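Look at the two molecules before anything else. One partner is `C[N:7]=[O:3]`: a methyl group on N7, and N7 double-bonded to O3. The other is `[H]/N=[CH:6]/[O:1]C`: the carbon C6 carries a hydrogen, a double bond to an imine nitrogen, and the oxygen O1, which in turn bears a methyl group. The product is `[H]/N=[CH:6]/[O:3][N:7](C)[O:1]C`. What has to happen? O1-N7 forms, C6-O3 forms, and C6-O1 breaks. N7-O3 drops to a single bond. The reacting atoms C6, O1, N7 and O3 make a ring of four atoms at the transition state.

What would you anticipate from the drawings alone? A forecaster who saw only the structures tried this. The forecaster reasoned that the lone pair of the methoxy oxygen would reach toward the nitroso nitrogen as the opening motion. It reasoned that this would loosen the bond from that oxygen to the carbon, so that the nitroso oxygen could then close onto the carbon. The forecaster expected all of this to run as one continuous motion, with no intermediate on the way. It thought that the product would pay for its two weak nitrogen-oxygen single bonds, so the transition state should come late. The forecaster argued that a small ring with a sigma bond to carbon being cut would cost a lot, and that the oxygen lone pairs should ease the cost somewhat.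

Now follow the path itself. Two conventions are needed: the level is B3LYP-D3(BJ)/def2-SVP in the gas phase and the energies are given in electronic energy, unless something else is named; a barrier is counted from the complex of the two partners. Also, the charges are IAO charges and the bond orders are of Wiberg's kind, in the IAO basis.

Where do the three changing bonds stand partway up? Keep your eye on the two contacts across the ring and on the old bond at carbon: at 25% of the stretch of the path in which the bonds change the electronic energy at B3LYP-D3(BJ)/def2-SVP in the gas phase is 46.0 kcal/mol above the complex of the two partners, with O1-N7 at 1.89 Å (bond order 0.24), C6-O3 at 2.01 Å (0.13), C6-O1 at 1.49 Å (0.88).

Next, go on to the top and look at the same three bonds again. Where is the top? In the computed path, at 52% of that stretch the energy is 69.2 kcal/mol, with O1-N7 at 1.66 Å (bond order 0.66), C6-O3 at 1.80 Å (0.45), C6-O1 at 1.71 Å (0.55). On where the saddle point sits: the blind forecast that the transition state would be late does not hold: judged by how far the bond changes have come, the transition state is central.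

Is there any resting place between the ends? The forecast that the path would run in one stage holds: the path has a single stage.

Which of the two new bonds moves ahead of the other? As for the sequence, the forecast that O1-N7 would change before C6-O3 along the path has the numbers leaning for it: they put O1-N7 ahead, though not by enough on every measure for a firm call.

How high is the climb? The calculation gives a 69.2 kcal/mol barrier in electronic energy above the complex of the two partners at B3LYP-D3(BJ)/def2-SVP in the gas phase. A single-point energy on the same geometries yields a 70.3 kcal/mol barrier in electronic energy above the complex of the two partners at ωB97M-V/def2-TZVP//B3LYP-D3(BJ)/def2-SVP in the gas phase. Concerning that height, the blind forecast of 40.0 kcal/mol for the barrier in electronic energy above the complex of the two partners at B3LYP-D3(BJ)/def2-SVP in the gas phase came out 29.2 kcal/mol too low.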